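The forecaster thought at once of the six-membered ring that carries the ether oxygen. The step as drawn is `CC(=O)OC[c:5]1cc[c:10]([O:8][CH2:3][CH:6]=[CH2:2])[cH:11][cH:1]1>>CC(=O)OC[C:5]1=[CH:1][C@@H:11]([CH2:2][CH:6]=[CH2:3])[C:10](=[O:8])C=C1`. On the left, O8 links the ring carbon C10 to an allyl chain of C3, C6 and C2, with C3 as the methylene bound to oxygen and C2 as the terminal alkene carbon. On the right, C2 is bonded to C11, the ring carbon next to C10, and C10 carries O8 as a ketone. C11-C2 forms and O8-C3 breaks in the same step. C10-O8 rises to a double bond, C3-C6 rises to a double bond, and C6-C2 drops to a single bond. The acetoxymethyl group stands at C5, opposite C10 in the ring. The step drawn here, read from left to right, is a Claisen-type [3,3]-sigmatropic rearrangement of an allyl vinyl or allyl aryl ether, sulfide or amine. The path treated here is the boat one, with O8, C3, C6, C2, C11 and C10 as the six atoms of the ring in which the bonds form and break.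

The forecaster reasoned that the benzene ring would have to be given up on the way to a linearly conjugated dienone. The forecaster argued that this loss would make the attack at C11 costly. The forecaster reasoned that this cost would shift the transition state somewhat toward the product side compared with aliphatic analogues, and it judged the transition state central. The forecaster expected the boat path to lie above a chair path. The forecaster reasoned that the free-energy barrier would have to pay for the lost internal rotation of the allyl chain as well as for this boat penalty. The forecaster pictured O8-C3 as stretched at the transition state, and it expected C11-C2 to be still long.

The height of the climb comes next. Here the level is ωB97M-V/def2-TZVP//B3LYP-D3(BJ)/def2-SVP in the gas phase, energies are told in free energy (low modes after Grimme, 1 atm) and a barrier is measured from the reactant at its lowest located minimum, save where something else is named. From the allyl ether to the saddle point the calculation gives a 44.2 kcal/mol barrier above the reactant at its lowest located minimum, in free energy (low modes after Grimme, 1 atm) at ωB97M-V/def2-TZVP//B3LYP-D3(BJ)/def2-SVP in the gas phase. The blind forecast of 37.5 kcal/mol for the barrier in free energy (low modes after Grimme, 1 atm) above the reactant at its lowest located minimum at ωB97M-V/def2-TZVP//B3LYP-D3(BJ)/def2-SVP in the gas phase turned out 6.7 kcal/mol too low. Over the whole step there is a reaction energy of 8.2 kcal/mol between the reactant and the product, each at its lowest located minimum, in free energy (low modes after Grimme, 1 atm) at ωB97M-V/def2-TZVP//B3LYP-D3(BJ)/def2-SVP in the gas phase.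

Then the geometry. The saddle point has a single imaginary frequency of 325i cm-1, and of the stretching of the two forming and breaking bonds in the imaginary mode, C11-C2 makes up 57%. The path opens with O8-C3 measuring 1.42 Å at the reactant end of the path. The optimised saddle point has O8-C3 measuring 2.24 Å at the transition state. The forecast of 1.97 Å for O8-C3 turned out 0.27 Å too short. For the new bond the path closes with C11-C2 measuring 1.56 Å at the product end of the path, and the structure at the saddle point has C11-C2 measuring 2.29 Å at the transition state. The forecast of 2.32 Å for C11-C2 turned out 0.03 Å too long, which counts as a hit.

The bond orders are of Wiberg's kind, in the IAO basis and the charges are IAO charges, at B3LYP-D3(BJ)/def2-SVP. The two drawn bonds carry a bond order of 0.33 for C11-C2 at the transition state and a bond order of 0.24 for O8-C3. At the future carbonyl stand a bond order of 1.48 for C10-O8 and a bond order of 1.17 for C11-C10. Within the allyl chain the calculation has a bond order of 1.55 for C3-C6 and a bond order of 1.42 for C6-C2. Further round the ring come a bond order of 1.29 for C11-C1 and a bond order of 1.53 for C1-C5. For the oxygen the path leads from a charge of -0.33 e on O8 at the reactant end of the path to a charge of -0.46 e on O8 at the transition state. Its partner in the breaking bond goes from a charge of -0.04 e on C3 at the reactant end of the path to a charge of -0.17 e on C3 at the transition state.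

The last question is the place of the saddle point on the path. C11-C2 has covered 35% of the way to its product bond order, and O8-C3 has covered 75% of the way to its product bond order. The two forming and breaking bonds have made 55% of their change in bond order on average. Concerning that place, the blind forecast that the transition state would be central holds: the saddle point is central.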